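`C/[N+:7]([O-:4])=[CH:3]/c1ccccc1Cl.COC[C:5]#[CH:1]`

Two bonds have to be made, C3-C1 and O4-C5, and no bond has to be broken outright. The reaction as drawn is `C/[N+:7]([O-:4])=[CH:3]/c1ccccc1Cl.COC[C:5]#[CH:1]>>COC[C:5]1=[CH:1][C@H:3](c2ccccc2Cl)[N:7](C)[O:4]1`.

The reactant on the left, `C/[N+:7]([O-:4])=[CH:3]/c1ccccc1Cl`, carries a formal positive charge on N7 and a formal negative charge on O4. N7 also bears a methyl group, and C3 bears one hydrogen and a benzene ring with a chlorine next to the point of attachment. The other reactant, `COC[C:5]#[CH:1]`, has a triple bond between C1 and C5. C1 is the terminal carbon with its hydrogen, and C5 carries a methylene group with a methoxy group on it.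

The product `COC[C:5]1=[CH:1][C@H:3](c2ccccc2Cl)[N:7](C)[O:4]1` holds a ring of five atoms and carries no formal charges. Going round that ring one meets O4, N7, C3, C1 and C5. C3-N7 is drawn double on the left of the arrow and single on the right. C1-C5 is drawn triple on the left of the arrow and double on the right. N7-O4 is drawn single on both sides.

As drawn, from left to right, this step is a 1,3-dipolar cycloaddition of a nitrone to an alkyne.

The drawing names the two ends of the path and leaves open what lies between them. For all the energies that come, unless something else is named, barriers are counted from the complex of the two partners and given in electronic energy, in the gas phase, at B3LYP-D3(BJ)/def2-SVP. Also, by bond order is meant the Wiberg bond order in the IAO basis, by charge the IAO charge. The path has a single stage.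

The atoms to watch are C3 and C1 on one side of the ring, O4 and C5 on the other. Once 2% of the stretch of the path in which the bonds change lies behind, the electronic energy at B3LYP-D3(BJ)/def2-SVP in the gas phase has come to 7.2 kcal/mol above the complex of the two partners; C3-C1 measures 2.62 Å (bond order 0.06), O4-C5 measures 2.48 Å (0.06).

Where on the path does the transition state lie? The transition state comes at 41% of the stretch of the path in which the bonds change.

How high does that transition state stand? The calculation finds a barrier that comes to 16.1 kcal/mol in electronic energy above the complex of the two partners at B3LYP-D3(BJ)/def2-SVP in the gas phase. Beside it stands a barrier that comes to 18.1 kcal/mol in electronic energy above the complex of the two partners at ωB97M-V/def2-TZVP//B3LYP-D3(BJ)/def2-SVP in the gas phase.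

How far have the two forming bonds come at the transition state, and is it early or late? Early or late is judged here by the bond orders: on average the two forming bonds have come 33% of their way at the transition state (early under 40%, late over 60%), which makes it early; the place on the way, in per cent of the stretch, is a second measure.

On the far side of the transition state, C3, C1, O4 and C5 are again the atoms to look at. Once 75% of the stretch of the path in which the bonds change lies behind, the electronic energy at B3LYP-D3(BJ)/def2-SVP in the gas phase has come to 3.8 kcal/mol below the complex of the two partners; C3-C1 measures 1.74 Å (bond order 0.82), O4-C5 measures 1.75 Å (0.73). The point at 75% of that stretch is not the path's end: its energy stands 35.4 kcal/mol above the minimum at the product end of the path. The step as a whole has a reaction energy of -39.2 kcal/mol in electronic energy between the minima at the two ends of the path at B3LYP-D3(BJ)/def2-SVP in the gas phase.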